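`CC(=O)[N:4]=[S@@:6](c1ccccc1)[CH2:9][C:5]([N+](=O)[O-])=[CH2:2]`

Notes for later. C2-N4 has to form and C9-S6 has to break; those are the two bonds drawn as made and lost. The reaction as drawn: `CC(=O)[N:4]=[S@@:6](c1ccccc1)[CH2:9][C:5]([N+](=O)[O-])=[CH2:2]>>CC(=O)[N:4]([CH2:2][C:5]([N+](=O)[O-])=[CH2:9])[S:6]c1ccccc1`. The step drawn here, read from left to right, is a [2,3] rearrangement of an allyl sulfilimine to an N-allyl sulfenamide.

Going through the left side atom by atom. N4 carries the acetyl group and is double-bonded to S6. S6 carries the phenyl ring and C9, a methylene carbon. C9 is joined to C5, which bears the nitro group, and C5 is double-bonded to C2, the terminal methylene carbon. So the chain runs N4, S6, C9, C5, C2, and the new bond joins its two ends. On the right side N4 holds the acetyl group, S6 and C2, each by a single bond, and S6 is left with the phenyl ring and N4. C2 is now the methylene carbon joined to N4, and C9 is the terminal one. The carbon-carbon double bond moves as well: C5-C9 rises to a double bond and C2-C5 drops to a single bond. The acetyl group, the phenyl ring and the nitro group are carried across unchanged as drawn.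

Conventions for the numbers: the level here is B3LYP-D3(BJ)/def2-SVP in the gas phase and the kind of energy electronic energy, save where another is named; a barrier is measured from the minimum at the reactant end of the path. Also, bond orders are Wiberg bond orders in the IAO basis.

Take C2-N4 and C9-S6 as the two distances to watch: once 1% of the stretch of the path in which the bonds change lies behind, the electronic energy at B3LYP-D3(BJ)/def2-SVP in the gas phase has come to 6.7 kcal/mol above the minimum at the reactant end of the path; C2-N4 measures 2.72 Å (bond order 0.08), C9-S6 measures 1.95 Å (0.76).

Where does the transition state lie? The transition state lies at 40% of the stretch of the path in which the bonds change.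

How high does it stand? The climb comes out as a barrier of 10.6 kcal/mol in electronic energy above the minimum at the reactant end of the path at B3LYP-D3(BJ)/def2-SVP in the gas phase. Next to it stands a barrier of 17.8 kcal/mol in electronic energy above the minimum at the reactant end of the path at ωB97M-V/def2-TZVP//B3LYP-D3(BJ)/def2-SVP in the gas phase.

How much of the change in bond order is done at that saddle point? The two forming and breaking bonds have made 34% of their change in bond order at the transition state, on average: by that measure (under 40% early, over 60% late) it is early; where it lies on the way, in per cent of the stretch, is another measure. The path has a single stage.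

What do C2-N4 and C9-S6 look like further along? Once 76% of the stretch of the path in which the bonds change lies behind, the electronic energy at B3LYP-D3(BJ)/def2-SVP in the gas phase has come to 4.3 kcal/mol below the minimum at the reactant end of the path; C2-N4 measures 1.55 Å (bond order 0.90), C9-S6 measures 2.57 Å (0.16). The point at 76% of that stretch is not the path's end: its energy stands 21.7 kcal/mol above the minimum at the product end of the path. The step has a -26.0 kcal/mol reaction energy in electronic energy between the minima at the two ends of the path at B3LYP-D3(BJ)/def2-SVP in the gas phase. Oxidised sulfur needs a larger basis than def2-SVP. This step's reaction energy is better taken from ωB97M-V/def2-TZVP, which on the same geometries gives -19.5 kcal/mol.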